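Student: When these two molecules meet, what happens to the bonds, and how high is the climb?

Tutor: Start with the groups on the reacting atoms, in the step as drawn: `CC(=O)/[CH:6]=[N+:7](\C)[CH2-:8].C[C:2]#[C:1]C=O>>CC(=O)[C@H:6]1[N:7](C)[CH2:8][C:2](C)=[C:1]1C=O`. C6 carries an acetyl group and a hydrogen, and it is double-bonded to N7, which bears a methyl group and a formal positive charge. C8, also on N7, is a bare methylene with the formal negative charge. In the other molecule, C1 carries the aldehyde group, C2 carries a methyl group, and a triple bond joins them. Partner A is `[CH2-:8]/[N+:7](C)=[CH:6]/C(C)=O`, which bears C6, N7 and C8, and partner B is `C[C:2]#[C:1]C=O`, which bears C1 and C2.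

As drawn, from left to right, this step is a 1,3-dipolar cycloaddition of an azomethine ylide to an alkyne.

Two new bonds form, C6-C1 and C8-C2, the double bond C6-N7 becomes a single bond, and the triple bond C1-C2 is drawn as a double bond in the product. The product holds a five-membered ring with one nitrogen in it.

From the structures one would expect the acetyl group to pull charge out of C6, which would leave C8 as the nucleophilic end. The forecaster reasoned that the aldehyde group on C1 would make C2 the electrophilic site. It also thought that the carbonyl groups on C6 and C1 should hinder the approach of those two carbons. The forecaster concluded that C8 should reach toward C2 first, and it expected C8-C2 to be further along in bond order than C6-C1. The transition state should have C6-C1 stretched out and C8-C2 as the closer of the two contacts. The forecaster reasoned that the acetyl group would raise the cost of the climb and that the aldehyde group would lower it.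

Now the transition state itself. The optimised structure has lengths of 2.74 Å for C6-C1 and 2.25 Å for C8-C2 at the transition state. The forecast of 2.45 Å for C6-C1 was 0.29 Å too short. The forecast of 2.15 Å for C8-C2 was 0.10 Å too short, which counts as a hit.

How far has each bond come? A word on the yardstick: the bond orders are of Wiberg's kind, in the IAO basis, at B3LYP-D3(BJ)/def2-SVP. C6-C1 has covered 9% of the way to its product bond order at the transition state, while C8-C2 has covered 25% of the way to its product bond order. The blind forecast that C8-C2 would be further along than C6-C1 at the transition state holds: at the transition state, C6-C1 is less advanced than C8-C2. Along the path C6-C1 lags behind C8-C2, and the path runs in two stages through a single transition state, with no minimum between them. This is an early transition state, and the two forming bonds have made 17% of their change in bond order on average at the transition state.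

Which pairing of frontier orbitals lies closer? The gap from the HOMO of partner A to the LUMO of partner B at B3LYP-D3(BJ)/def2-SVP, 3.4 eV, is smaller than the gap from the HOMO of partner B to the LUMO of partner A at B3LYP-D3(BJ)/def2-SVP, 5.9 eV.

Now the height of the climb. Note the convention: what follows is electronic energy with zero-point energy at ωB97M-V/def2-TZVP on geometries from B3LYP-D3(BJ)/def2-SVP in the gas phase, with each barrier counted from the separated molecules, wherever nothing else is named. The calculation arrives at a barrier of 0.9 kcal/mol at ωB97M-V/def2-TZVP//B3LYP-D3(BJ)/def2-SVP in the gas phase, in electronic energy with zero-point energy, above the separated molecules. The blind forecast of 9.0 kcal/mol for the barrier in electronic energy with zero-point energy above the separated molecules at ωB97M-V/def2-TZVP//B3LYP-D3(BJ)/def2-SVP in the gas phase was 8.1 kcal/mol too high. Next comes a barrier of 5.6 kcal/mol at ωB97M-V/def2-TZVP//B3LYP-D3(BJ)/def2-SVP in the gas phase, in electronic energy with zero-point energy, above the complex of the two partners.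

What does it cost to bend each partner into shape? The electronic distortion energy of partner B at B3LYP-D3(BJ)/def2-SVP in the gas phase, 6.5 kcal/mol, is larger than that of partner A, 5.2 kcal/mol. Set against that stands an electronic interaction energy of -17.3 kcal/mol between the two distorted partners at the transition state at B3LYP-D3(BJ)/def2-SVP in the gas phase.

And where does the step end? It ends with a -73.8 kcal/mol reaction energy at ωB97M-V/def2-TZVP//B3LYP-D3(BJ)/def2-SVP in the gas phase, in electronic energy with zero-point energy, between the separate, relaxed molecules of the two sides.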